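Which bonds change in the step `C[S@:6](=[O:1])[S:5][CH:3](c1ccncc1)c1ccncc1>>C[S:6][OH:1].c1cc([C:3](c2ccncc2)=[S:5])ccn1`, what barrier does it have in two kinds of calculation, where does it stand among its like, and what does that say for a next step of its class?

H3-O1 has to be made, and H3-C3 and S5-S6 have to be broken. The step drawn here, read from left to right, is a syn elimination of a thiosulfinate over five centres, giving a thiocarbonyl compound and a sulfenic acid.

The reactant, `C[S@:6](=[O:1])[S:5][CH:3](c1ccncc1)c1ccncc1`, has a chain of three heavy atoms at its centre: S6, S5 and C3. S6 is drawn as a stereocentre and bears a methyl group, a double bond to O1 and a single bond to S5. S5 links S6 to C3, a saturated carbon that bears H3 and two pyridine rings, each attached through the ring carbon para to its nitrogen. O1 is a terminal oxygen and carries no hydrogen in the reactant. H3 passes from C3 to O1. At the saddle point the reacting atoms H3, O1, S6, S5 and C3 form a ring of five atoms. S5-S6 is the one link between the half with S6 and the half with C3, and its loss gives two molecules. In the sulfenic acid `C[S:6][OH:1]`, S6-O1 drops to a single bond and O1 now bears the former H3. In the thiocarbonyl compound `[S:5]=[C:3](c1ccncc1)c1ccncc1`, C3-S5 rises to a double bond and S5 is now terminal.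

Electronic energies in the gas phase, barriers from the reactant at its lowest located minimum; both levels on geometries from B3LYP-D3(BJ)/def2-SVP.

Between B3LYP/def2-SVP and B3LYP-D3(BJ)/def2-SVP this step's barrier moves by +1.0 kcal/mol: from 11.7 kcal/mol to 12.7 kcal/mol. In its class the 96 steps computed alike have a median move of +0.7 kcal/mol; eight of ten are found in the span from +0.1 kcal/mol to +1.9 kcal/mol: this step lies inside that span. Here the allowance outweighs the class's median move, +0.7 kcal/mol; for a next step computed alike, put the B3LYP-D3(BJ)/def2-SVP barrier at the B3LYP/def2-SVP barrier plus the class's median, allowance 1.2 kcal/mol: of the steps counted, eight of ten or more bear that out. Left as it stands, this step's 11.7 kcal/mol at B3LYP/def2-SVP lies 1.0 kcal/mol from its barrier at B3LYP-D3(BJ)/def2-SVP; the sum comes to 12.4 kcal/mol with the median, 0.3 kcal/mol away: within the allowance. This step belongs to the 96 steps counted. Oxidised sulfur needs a larger basis than def2-SVP. With the geometries unchanged, a better level, ωB97M-V/def2-TZVP, gives this step a barrier of 23.2 kcal/mol.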